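One ring position varies in this series, and five groups are tried there: methoxy, methyl, nitro, chloro and fluoro. The methoxy member, with labels on its reacting atoms, is drawn as `COc1ccc2[c:5]([C:10](=[O:9])[O-:4])[n:7][o:2][c:3]2c1>>COc1ccc([C:5]#[N:7])[c:3]([O-:2])c1.[C:10](=[O:9])=[O:4]`, and the nitro member starts from `[O:9]=[C:10]([O-:4])[c:5]1[n:7][o:2][c:3]2cc([N+](=O)[O-])ccc12`. Each anion is drawn as a five-membered ring fused to a six-membered ring. The five-membered ring holds N7 and O2 side by side, with C5 and C3 at their outer ends, and C5 carries the carboxylate made up of C10, O9 and O4. The varied group stands on the six-membered ring, on the carbon para to the ring-fusion carbon that is bonded to C5 and meta to C3.

The same change is drawn for all five. Two bonds break, C10-C5 and N7-O2. O4-C10 rises to a double bond, and C10 leaves as carbon dioxide. C5-N7 becomes the triple bond of the cyano group, and O2 remains on the ring, bonded to C3.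

The members differ in the atom that joins the group to the ring: oxygen in the methoxy member, carbon in the methyl member, nitrogen in the nitro member, and a halogen in the chloro and fluoro members. The carbon that bears the group is bonded to none of the reacting atoms, and one unsubstituted ring carbon separates it from C3. How high is the barrier for each group, and which other quantities change from member to member?

What follows is electronic energy at ωB97M-V/def2-TZVP on geometries from B3LYP-D3(BJ)/ma-def2-SVP (with p functions on hydrogen) in a conductor-like polarizable continuum model of acetonitrile wherever nothing else is named, with each barrier counted from the minimum at the reactant end of the path; the geometries were optimised in that medium too. The calculation gives a 27.7 kcal/mol barrier in electronic energy above the minimum at the reactant end of the path at ωB97M-V/def2-TZVP//B3LYP-D3(BJ)/ma-def2-SVP (with p functions on hydrogen) in a conductor-like polarizable continuum model of acetonitrile for the methoxy member. Setting the methyl group beside the nitro group, the barrier in electronic energy above the minimum at the reactant end of the path at ωB97M-V/def2-TZVP//B3LYP-D3(BJ)/ma-def2-SVP (with p functions on hydrogen) in a conductor-like polarizable continuum model of acetonitrile for the methyl member, 28.5 kcal/mol, is higher than that for the nitro member, 26.9 kcal/mol. For the two halogens, the barrier in electronic energy above the minimum at the reactant end of the path at ωB97M-V/def2-TZVP//B3LYP-D3(BJ)/ma-def2-SVP (with p functions on hydrogen) in a conductor-like polarizable continuum model of acetonitrile for the chloro member, 27.1 kcal/mol, and that for the fluoro member, 26.8 kcal/mol, are about the same. The five computed barriers cover a range of 1.7 kcal/mol between the lowest and the highest value of the barrier in electronic energy above the minimum at the reactant end of the path at ωB97M-V/def2-TZVP//B3LYP-D3(BJ)/ma-def2-SVP (with p functions on hydrogen) in a conductor-like polarizable continuum model of acetonitrile in the series.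

Now the reaction energies. The computed path from anion to products gives a reaction energy for the methoxy member of -26.6 kcal/mol in electronic energy between the minima at the two ends of the path at ωB97M-V/def2-TZVP//B3LYP-D3(BJ)/ma-def2-SVP (with p functions on hydrogen) in a conductor-like polarizable continuum model of acetonitrile. Next comes a reaction energy for the methyl member of -24.1 kcal/mol in electronic energy between the minima at the two ends of the path at ωB97M-V/def2-TZVP//B3LYP-D3(BJ)/ma-def2-SVP (with p functions on hydrogen) in a conductor-like polarizable continuum model of acetonitrile. Beside it stands a reaction energy for the nitro member of -27.2 kcal/mol in electronic energy between the minima at the two ends of the path at ωB97M-V/def2-TZVP//B3LYP-D3(BJ)/ma-def2-SVP (with p functions on hydrogen) in a conductor-like polarizable continuum model of acetonitrile. The halogens give a reaction energy for the chloro member of -27.8 kcal/mol in electronic energy between the minima at the two ends of the path at ωB97M-V/def2-TZVP//B3LYP-D3(BJ)/ma-def2-SVP (with p functions on hydrogen) in a conductor-like polarizable continuum model of acetonitrile and a reaction energy for the fluoro member of -26.9 kcal/mol in electronic energy between the minima at the two ends of the path at ωB97M-V/def2-TZVP//B3LYP-D3(BJ)/ma-def2-SVP (with p functions on hydrogen) in a conductor-like polarizable continuum model of acetonitrile.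

What do the two breaking bonds measure at the saddle point? The optimised structures have 1.80 Å for C10-C5 and 2.14 Å for N7-O2 at the transition state of the methoxy member, 1.80 Å for C10-C5 and 2.14 Å for N7-O2 at the transition state of the methyl member and 1.80 Å for C10-C5 and 2.07 Å for N7-O2 at the transition state of the nitro member. The halogen groups give 1.80 Å for C10-C5 and 2.10 Å for N7-O2 at the transition state of the chloro member and 1.80 Å for C10-C5 and 2.11 Å for N7-O2 at the transition state of the fluoro member.

How far has the bonding changed at that point? The bond orders are of Wiberg's kind, in the IAO basis, at B3LYP-D3(BJ)/ma-def2-SVP (with p functions on hydrogen). In the calculation, the transition state is central in all five members. For the two groups joined through oxygen and carbon, the two breaking bonds have made 56% of their change in bond order on average at the transition state of the methoxy member, and the two breaking bonds have made 57% of their change in bond order on average at the transition state of the methyl member. Among the remaining groups, the two breaking bonds have made 55% of their change in bond order on average at the transition state of the nitro member, the two breaking bonds have made 55% of their change in bond order on average at the transition state of the chloro member, and the two breaking bonds have made 55% of their change in bond order on average at the transition state of the fluoro member.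

How evenly do the bonds change? The computed values are a synchronicity of 0.80 at the transition state of the methoxy member, a synchronicity of 0.80 at the transition state of the methyl member and a synchronicity of 0.81 at the transition state of the nitro member, and the halogen groups have a synchronicity of 0.80 at the transition state of the chloro member and a synchronicity of 0.80 at the transition state of the fluoro member.

Which of the two breaking bonds has come further in each member? N7-O2 is further along than C10-C5 at the transition state of the methoxy member, and N7-O2 is further along than C10-C5 at the transition state of the methyl member. Of the remaining groups, at the transition state of the nitro member, N7-O2 is further along than C10-C5, at the transition state of the chloro member, N7-O2 is further along than C10-C5, and at the transition state of the fluoro member, C10-C5 is less advanced than N7-O2.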